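`CC(=O)N(C)c1cccc[c:9]1[N+:2]#[C-:8]>>CC(=O)N(C)c1cccc[c:9]1[C:8]#[N:2]`

`c1ccc(-c2cccc[c:9]2[N+:2]#[C-:8])cc1>>c1ccc(-c2cccc[c:9]2[C:8]#[N:2])cc1`

The two reactions drawn here belong to one class: read from left to right, each is a rearrangement of an isocyanide to a nitrile.

What stays the same in both: a benzene ring with an isocyano group on ring carbon C9, attached through N2, with the terminal carbon C8 triple-bonded to N2. As drawn, N2 carries the formal plus charge and C8 the formal minus. The bond changes are shared as well: C9-C8 forms and C9-N2 breaks. The two-atom unit turns end for end on the ring: C8 ends up on C9, N2 ends up terminal, and the triple bond between these two atoms is drawn on both sides. The products carry no formal charges.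

What differs is the group on the ring carbon next to C9. In the acetyl(methyl)amino member, that carbon bears an amide nitrogen, which carries a methyl group and an acetyl group. In the phenyl member, it bears a second benzene ring through a carbon-carbon single bond. In both, the group stands on none of the reacting atoms C9, N2 and C8; its ring carbon is a direct neighbour of C9. The products are benzonitriles: the acetyl(methyl)amino member gives a ring with the cyano group on C9 and the amide nitrogen beside it, and the phenyl member gives a biphenyl with the cyano group on C9 beside the ring-to-ring bond.

Gaps of 1.0 kcal/mol or less are left uncalled; the zero of both barriers is the reactant at its lowest located minimum; all barriers here are electronic energies from one level, B3LYP-D3(BJ)/def2-SVP; the geometries come from the gas phase for both media.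

The acetyl(methyl)amino member comes to a barrier of 41.1 kcal/mol in the gas phase, the phenyl member to one of 42.2 kcal/mol: the acetyl(methyl)amino member has the lower one, by 1.1 kcal/mol.

The acetyl(methyl)amino member's barrier stands at 41.7 kcal/mol and the phenyl member's at 42.5 kcal/mol in a conductor-like polarizable continuum model of toluene; the gap, 0.8 kcal/mol, is too close to call.

Going from the gas phase to the conductor-like model of toluene, the barrier of the acetyl(methyl)amino member moves by +0.6 kcal/mol, that of the phenyl member by +0.3 kcal/mol; taken as the phenyl member's barrier less the acetyl(methyl)amino member's, the gap is +1.1 kcal/mol in the gas phase and +0.8 kcal/mol in the conductor-like model of toluene, a move of 0.3 kcal/mol.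

Across 134 counted pairs of 132 reactions in this class, the same change of medium moves a barrier by 0.3 kcal/mol in the median and a pair's gap by 0.1 kcal/mol, sizes without sign; eight of ten gaps move by 0.2 kcal/mol or less; among the 17 pairs with a called gap in the gas phase the order is the same in the conductor-like model of toluene for 11, the other way round for none and too close to call for 6; this pair is among those counted.

With a further pair of the class in view, carry the gap over from the gas phase to the conductor-like model of toluene unchanged and allow 0.2 kcal/mol, which covers eight cases of ten; a barrier by itself moves by 0.3 kcal/mol in the median, at least twice as far as a gap (0.1 kcal/mol); these numbers leave aside how near the continuum model comes to the truth.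

Here the gap moves by 0.3 kcal/mol and so lies beyond the 0.2 kcal/mol that eight of ten keep; and the order that is called in the gas phase cannot be called in the conductor-like model of toluene.

How often such an estimate holds was counted on some computed cases of the class; for further cases it may hold less often.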